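`C[Si:9](C)(C)[N:1]1CC[C@@H](C(F)F)[C:8]1=[O:4]`

What happens in this step, and how high is the climb? Let us start with the drawing and take it patiently. N1 carries the trimethylsilyl group through Si9. N1 is also bonded to C8, and C8 carries the carbonyl oxygen O4. The ring carbon next to C8 bears the difluoromethyl group. The ring of the reactant holds five atoms. Here is the step as drawn: `C[Si:9](C)(C)[N:1]1CC[C@@H](C(F)F)[C:8]1=[O:4]>>C[Si:9](C)(C)[O:4][C:8]1=[N:1]CC[C@H]1C(F)F`.

The step drawn here, read from left to right, is a 1,3-shift of a silyl group from nitrogen to oxygen.

Reading the two sides against each other, Si9-O4 forms and Si9-N1 breaks. N1-C8 rises to a double bond and C8-O4 drops to a single bond.

What would one predict with only the drawing in hand? One would expect the lone pair on N1 to make O4 nucleophilic enough to attack Si9. The forecaster reasoned that Si9 would accept a fifth partner and would be bonded to N1 and O4 at once in a cyclic arrangement. It reasoned that the bond changes would therefore run in concert through a single stage with no intermediate. It argued that Si9-O4 would start to form before Si9-N1 had substantially broken. The forecaster expected the cyclic arrangement to cost energy, and it expected the fifth coordination partner to offset part of that cost. The forecaster reasoned that Si9 would stand midway between N1 and O4 and that the two ends of the path would lie close in energy, so the transition state should be central.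

Now to the path itself. For everything that comes next, energies are given in electronic energy at B3LYP-D3(BJ)/def2-SVP in the gas phase, unless something else is named, and a barrier is counted from the minimum at the reactant end of the path. The bond orders are of Wiberg's kind, in the IAO basis.

Take Si9 and its bonds to O4 and N1: 1% into the stretch of the path in which the bonds change, the electronic energy at B3LYP-D3(BJ)/def2-SVP in the gas phase stands at 11.2 kcal/mol above the minimum at the reactant end of the path; Si9-O4 is 2.67 Å long (bond order 0.05), Si9-N1 is 1.85 Å long (0.71).

Where does the transition state lie? The transition state lies at 46% of the stretch of the path in which the bonds change. On its position by the bond orders, the blind forecast that the transition state would be central holds: the two forming and breaking bonds have made 50% of their change in bond order at the transition state, on average: by that measure (under 40% early, over 60% late) it is central; where it lies on the way, in per cent of the stretch, is another measure.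

How high is the climb? The calculation gives a barrier in electronic energy above the minimum at the reactant end of the path at ωB97M-V/def2-TZVP//B3LYP-D3(BJ)/def2-SVP in the gas phase that comes to 25.6 kcal/mol. Beside it stands a barrier in electronic energy above the minimum at the reactant end of the path at B3LYP-D3(BJ)/def2-SVP in the gas phase that comes to 29.0 kcal/mol. The blind forecast of 23.0 kcal/mol for the barrier in electronic energy above the minimum at the reactant end of the path at B3LYP-D3(BJ)/def2-SVP in the gas phase was 6.0 kcal/mol too low.

Look again at Si9 and its bonds to O4 and N1: 46% into the stretch of the path in which the bonds change, the electronic energy at B3LYP-D3(BJ)/def2-SVP in the gas phase stands at 29.0 kcal/mol above the minimum at the reactant end of the path; Si9-O4 is 2.04 Å long (bond order 0.38), Si9-N1 is 2.11 Å long (0.42).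

The point at 46% of that stretch is not the path's end: its energy stands 21.4 kcal/mol above the minimum at the product end of the path. Next comes a reaction energy in electronic energy between the minima at the two ends of the path at B3LYP-D3(BJ)/def2-SVP in the gas phase that comes to 7.6 kcal/mol. At this level, the two ends of the path lie further apart in energy than the forecaster expected.

Do the two bonds at Si9 change together or one after the other? Si9-O4 reaches half of its change at 43% of the stretch of the path in which the bonds change, and Si9-N1 reaches half of its change at 49% of that stretch. The blind forecast that Si9-O4 would change before Si9-N1 along the path has the numbers leaning in its favour: they put Si9-O4 ahead, though not by enough on every measure for a firm call.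

And how many stages does the path have? The forecast that the path would run in one stage holds: the path runs in one stage.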